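`CC(=O)[CH:7]=[N+:6]=[N-:2].CO[C:5](C)=[CH2:9]`

Two bonds have to be made here: C7-C9 forms and N2-C5 forms. Nothing has to be broken outright. The two partners are the diazo ketone `CC(=O)[CH:7]=[N+:6]=[N-:2]` and the enol ether `CO[C:5](C)=[CH2:9]`. In the diazo ketone, C7 carries the acetyl group and one hydrogen, and it is tied to N6, which in turn holds the terminal N2. In the enol ether, C5 carries the methoxy group and a methyl group, while C9 is the plain methylene end. The carbon of the diazo unit goes to the methylene end, and the terminal nitrogen goes to the carbon that bears the methoxy group.

The rest of the bookkeeping can be read from the drawings. C7-N6 drops to a single bond and C9-C5 drops to a single bond. The outcome is `CO[C@@:5]1(C)[N:2]=[N:6][C@H:7](C(C)=O)[CH2:9]1`, a ring of five atoms as drawn, with the nitrogen-nitrogen double bond between the two carbons that carry the substituents. At the saddle point the reacting atoms form a ring of five atoms, and the acetyl carbonyl group is s-trans to the reacting C7-N6 bond. The whole change, written out, is `CC(=O)[CH:7]=[N+:6]=[N-:2].CO[C:5](C)=[CH2:9]>>CO[C@@:5]1(C)[N:2]=[N:6][C@H:7](C(C)=O)[CH2:9]1`.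

For anybody planning around this step, the question is how high the hill is, and how far that answer depends on who is asked. The saddle point and the minima on both sides were optimised at B3LYP-D3(BJ)/def2-SVP; every other level is a single point on those geometries. What does each level say about the barrier? What does each say about the reaction energy? And by how much does each differ from the geometry's own level?

A word on conventions: what follows is electronic energy at B3LYP-D3(BJ)/def2-SVP in the gas phase wherever nothing else is named, with each barrier counted from the separated molecules. For the climb to this saddle point, the barrier in electronic energy above the separated molecules in the gas phase, always with the saddle point and the minima on both sides as optimised at B3LYP-D3(BJ)/def2-SVP, comes to 21.1 kcal/mol at B3LYP-D3(BJ)/def2-SVP, 24.4 kcal/mol at M06-2X/6-311+G(d,p), 27.5 kcal/mol at M06-2X/def2-TZVP and 20.9 kcal/mol at PBE0-D3(BJ)/def2-SVP.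

Next the energy of the ring closure as a whole. The geometry's own level returns a reaction energy of -24.1 kcal/mol in electronic energy between the separate, relaxed molecules of the two sides at B3LYP-D3(BJ)/def2-SVP in the gas phase. A single point then yields a reaction energy of -29.4 kcal/mol in electronic energy between the separate, relaxed molecules of the two sides at M06-2X/6-311+G(d,p)//B3LYP-D3(BJ)/def2-SVP in the gas phase. With the other basis set the result is a reaction energy of -25.7 kcal/mol in electronic energy between the separate, relaxed molecules of the two sides at M06-2X/def2-TZVP//B3LYP-D3(BJ)/def2-SVP in the gas phase. The remaining level has a reaction energy of -31.7 kcal/mol in electronic energy between the separate, relaxed molecules of the two sides at PBE0-D3(BJ)/def2-SVP//B3LYP-D3(BJ)/def2-SVP in the gas phase.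

Now the shifts in the barrier, level by level in the same order. As computed, going from B3LYP-D3(BJ)/def2-SVP to M06-2X/6-311+G(d,p)//B3LYP-D3(BJ)/def2-SVP, in electronic energy in the gas phase, raises the barrier, counted from the separated molecules, by 3.4 kcal/mol. Likewise, going from B3LYP-D3(BJ)/def2-SVP to M06-2X/def2-TZVP//B3LYP-D3(BJ)/def2-SVP, in electronic energy in the gas phase, raises the barrier, counted from the separated molecules, by 6.4 kcal/mol. Finally, going from B3LYP-D3(BJ)/def2-SVP to PBE0-D3(BJ)/def2-SVP//B3LYP-D3(BJ)/def2-SVP, in electronic energy in the gas phase, moves the barrier, counted from the separated molecules, by 0.2 kcal/mol, which counts as about the same.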